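Notes to self on `C=C[C:4]([CH:7]=[CH2:3])=[O:5].C1[CH:9]=[CH:8]1>>C=C[C:4]1=[CH:7][CH2:3][C@@H:9]2C[C@@H:8]2[O:5]1`. Start with what the drawing shows. The ketone `C=C[C:4](=[O:5])[CH:7]=[CH2:3]` has carbonyl carbon C4 carrying oxygen O5 and two vinyl groups. One of them, C7 and C3, takes part; the other vinyl group stays on C4 untouched. The partner `[CH:8]1=[CH:9]C1` is a three-membered ring whose double bond is C9-C8, with one methylene group bridging both carbons. C3-C9 forms and O5-C8 forms. C7-C4 rises to a double bond. C3-C7 drops to a single bond, C4-O5 drops to a single bond, and C9-C8 drops to a single bond. The product `C=CC1=CC[C@@H]2C[C@@H]2O1` is a six-membered oxygen ring sharing one edge with the three-membered ring. At the saddle point the reacting atoms form a ring of six atoms, endo.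

The forecaster reasoned that the small ring's double bond would need scant distortion to react. It reasoned that a carbonyl-based four-atom unit should be a poor partner, which should push the barrier up. Weighing the two, it expected a middling barrier. For the reaction energy, the forecaster thought that energy stored in the small ring would be released, but that giving up a strong carbon-oxygen double bond should make the reaction less strongly exothermic.

Convention for everything below: the level is ωB97M-V/def2-TZVP//B3LYP-D3(BJ)/def2-SVP in the gas phase and the energies are given in electronic energy, unless something else is named; a barrier is counted from the separated molecules. For this saddle point the calculation gives a barrier in electronic energy above the separated molecules at ωB97M-V/def2-TZVP//B3LYP-D3(BJ)/def2-SVP in the gas phase that comes to 10.4 kcal/mol. On that height, the blind forecast of 15.0 kcal/mol for the barrier in electronic energy above the separated molecules at ωB97M-V/def2-TZVP//B3LYP-D3(BJ)/def2-SVP in the gas phase came out 4.6 kcal/mol too high. Across the step I note a reaction energy in electronic energy between the separate, relaxed molecules of the two sides at ωB97M-V/def2-TZVP//B3LYP-D3(BJ)/def2-SVP in the gas phase that comes to -56.7 kcal/mol. The blind forecast of -38.0 kcal/mol for the reaction energy in electronic energy between the separate, relaxed molecules of the two sides at ωB97M-V/def2-TZVP//B3LYP-D3(BJ)/def2-SVP in the gas phase came out 18.7 kcal/mol too high.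

Now the same saddle point quoted at other levels: on the geometries optimised at B3LYP-D3(BJ)/def2-SVP, the saddle point's and those of the minima on both sides, the barrier in electronic energy above the separated molecules in the gas phase comes to 4.3 kcal/mol at B3LYP-D3(BJ)/def2-SVP, 4.6 kcal/mol at PBE0-D3(BJ)/def2-TZVP, 9.0 kcal/mol at ωB97X-D/def2-SVP and 10.4 kcal/mol at ωB97M-V/def2-TZVP. Taking the shifts one at a time, set against B3LYP-D3(BJ)/def2-SVP, PBE0-D3(BJ)/def2-TZVP//B3LYP-D3(BJ)/def2-SVP moves the barrier, counted from the separated molecules, by 0.4 kcal/mol, which counts as about the same, both in electronic energy in the gas phase. For the other functional, set against B3LYP-D3(BJ)/def2-SVP, ωB97X-D/def2-SVP//B3LYP-D3(BJ)/def2-SVP raises the barrier, counted from the separated molecules, by 4.7 kcal/mol, both in electronic energy in the gas phase.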